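`O=[CH:6][CH2:9][C@H]1CO1`

H6-H9 has to form, C6-H6 has to break and C9-H9 has to break in `O=[CH:6][CH2:9][C@H]1CO1>>[H][H].O=[C:6]=[CH:9][C@H]1CO1`. In this step a hydrogen-hydrogen bond forms, two carbon-hydrogen bonds break and a carbon-carbon single bond becomes a double bond; the steps of its class, steps that start from one molecule, taken from two public data sets and computed anew, all share this pattern of bonds between the same elements. The sorting looks at the changing bonds and at which of them share an atom, at nothing beyond in the molecule; the members hold up to 9 non-hydrogen atoms.

The starting molecule is an aldehyde with an epoxide at the far end of its short chain. C6 is the aldehyde carbon: it carries the oxygen by a double bond, the hydrogen H6, and C9. C9 is a methylene carbon: it carries C6, the hydrogen H9, a second hydrogen with no label, and one carbon of the epoxide. That ring holds three atoms, two carbons and one oxygen, and its carbon on C9 is a stereocentre as drawn. The two hydrogens to be joined, H6 on C6 and H9 on C9, stand on neighbouring carbons. C6-H6 breaks and C9-H9 breaks in the same step, H6-H9 forms as a new bond, and C6-C9 rises to a double bond. At the saddle point the reacting atoms H6, H9, C6 and C9 form a ring of four atoms. Besides molecular hydrogen, the step gives the ketene `O=[C:6]=[CH:9][C@H]1CO1`: C6 now bears no hydrogen and holds double bonds to the oxygen and to C9, and C9 bears one hydrogen and the epoxide carbon.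

The two barriers told here count from the minimum at the reactant end of the path; in this class one molecule passes through the saddle point; all at B3LYP-D3(BJ)/def2-SVP in the gas phase, the geometries and harmonic frequencies too. The zero-point energy is the vibrational energy left at absolute zero; the saddle point's share less the starting point's is added to the electronic barrier. In electronic energy the barrier is 78.3 kcal/mol, with zero-point energy 72.3 kcal/mol: this step's correction comes to -6.0 kcal/mol. 87 steps counted for the class: a median correction of -6.7 kcal/mol, four in five between -7.6 kcal/mol and -5.9 kcal/mol; this step's correction lies inside that range. On a further step of the class take 6.7 kcal/mol off the electronic barrier and keep a margin of 0.9 kcal/mol: that held in at least four of five counted steps. The rule's answer for this step is 71.6 kcal/mol, the calculated barrier 72.3 kcal/mol; they part by 0.7 kcal/mol: inside the margin.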